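Does the barrier for carrying the ring from oxygen to nitrogen change when I change the level of theory?

Let's begin with the drawn reactant, `C/[N:1]=[C:2](\C)[O:6][c:7]1ccccc1F`. N1 carries a methyl group and is double-bonded to C2. C2 carries a methyl group of its own and is bonded to O6. O6 is bonded to C7, a carbon of the benzene ring, and the ring atom beside C7 carries the fluorine. In the product, `C[C:2](=[O:6])[N:1](C)[c:7]1ccccc1F`, that ring sits on N1, beside the methyl group of N1, and O6 has lost its bond to C7. So the ring travels from oxygen to nitrogen inside one molecule. C7-N1 forms and C7-O6 breaks in the same step. O6-C2 rises to a double bond, and C2-N1 drops to a single bond.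

The saddle point of this step and the minima on both sides were optimised at B3LYP-D3(BJ)/def2-SVP in the gas phase. Each of the other two levels, B3LYP/6-31G(d) and PBE0-D3(BJ)/def2-SVP, is a single point on those structures. Your question therefore splits into three. What does going from the geometry's own level to each other level do to the barrier? How high is the barrier at each level? And what is the reaction energy at each?

One convention for everything below: energies are given in electronic energy at B3LYP-D3(BJ)/def2-SVP in the gas phase, unless something else is named, and a barrier is counted from the reactant at its lowest located minimum.

Take the shifts first. In electronic energy in the gas phase, the change from B3LYP-D3(BJ)/def2-SVP to B3LYP/6-31G(d)//B3LYP-D3(BJ)/def2-SVP moves the barrier, counted from the reactant at its lowest located minimum, by 0.5 kcal/mol, which counts as about the same. For the remaining level, in electronic energy in the gas phase, the change from B3LYP-D3(BJ)/def2-SVP to PBE0-D3(BJ)/def2-SVP//B3LYP-D3(BJ)/def2-SVP lowers the barrier, counted from the reactant at its lowest located minimum, by 1.6 kcal/mol.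

Now the barriers themselves, in the same order of levels. At the geometry's own level, the calculation finds a 40.7 kcal/mol barrier in electronic energy above the reactant at its lowest located minimum at B3LYP-D3(BJ)/def2-SVP in the gas phase. The first single-point level has a 41.2 kcal/mol barrier in electronic energy above the reactant at its lowest located minimum at B3LYP/6-31G(d)//B3LYP-D3(BJ)/def2-SVP in the gas phase. The second has a 39.1 kcal/mol barrier in electronic energy above the reactant at its lowest located minimum at PBE0-D3(BJ)/def2-SVP//B3LYP-D3(BJ)/def2-SVP in the gas phase.

Last come the two ends of the step. The geometry's own level yields a reaction energy in electronic energy between the separate, relaxed molecules of the two sides at B3LYP-D3(BJ)/def2-SVP in the gas phase that comes to -21.9 kcal/mol. The first single-point level has a reaction energy in electronic energy between the separate, relaxed molecules of the two sides at B3LYP/6-31G(d)//B3LYP-D3(BJ)/def2-SVP in the gas phase that comes to -18.5 kcal/mol. The second has a reaction energy in electronic energy between the separate, relaxed molecules of the two sides at PBE0-D3(BJ)/def2-SVP//B3LYP-D3(BJ)/def2-SVP in the gas phase that comes to -23.0 kcal/mol.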